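The bonds to read in `c1cc(CN(C)C(=O)C[N:8]2C[C@H](c3ccc(cc3CC2)O)O)ccc1.[Br:3][CH2:2]C=C>>C=C[CH2:2][N@@+:8]1(CC(=O)N(C)Cc2ccccc2)CCc2cc(O)ccc2[C@H](O)C1.[Br-:3]` are N8-C2, which forms, and C2-Br3, which breaks. What happens here is a displacement of halide from an alkyl halide by a tertiary amine. As drawn, C2 is the methylene carbon of the allyl bromide and carries Br3, and N8 is the ring nitrogen of the substrate, bonded to three carbons. In the product N8 carries four carbons and a positive formal charge, and Br3 stands alone as bromide with a negative charge, so two neutral molecules give a pair of ions.

As a synthetic chemist I see one saddle point here and I want one number for it. How high is that barrier? Which kind of energy is being quoted, and what is it counted against?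

For a first number, gas-phase electronic energy is meant, measured from the isolated molecules, where nothing else is named. The origin of the geometries and energies is OrbMol v2 (a neural network potential). The calculation puts the saddle point at a barrier of 21.5 kcal/mol above the separated molecules, in electronic energy. The barrier is that of a single starting conformer.

Next I change the kind of energy. The low modes are treated after Grimme: each vibration's entropy lies between that of a harmonic oscillator and that of a free rotor, closer to the rotor the softer the vibration, while zero-point energy and enthalpy stay harmonic. The same saddle point then comes out at a barrier of 36.6 kcal/mol above the separate molecules, in free energy (298 K, 1 atm, Grimme's treatment of low modes). Free energy instead of electronic energy raises the barrier from the separate molecules by 15.1 kcal/mol.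

What happens to the number when the two partners are taken as one unit on the reactant side? The saddle point then stands at a barrier of 30.1 kcal/mol above the partners' complex, in electronic energy. From the complex of both partners the electronic barrier is 8.6 kcal/mol higher than from the isolated molecules. In free energy, this second zero gives a barrier of 31.0 kcal/mol above the complex of both partners, in free energy. The potential was built to copy ωB97M-V in def2-TZVPD.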